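`Cl[c:1]1o[cH:2][cH:8][cH:3]1.C[C:7](C=O)=[CH2:9]`

The forecaster thought of a cycloaddition on seeing the two molecules. The furan ring would serve as the four-atom partner and the carbon-carbon double bond next to the aldehyde as the two-atom partner. I want to follow that line before I look at any number.

I start with what is drawn. C1 bears the chlorine. C2 bears only a hydrogen. C7 bears a methyl group and the aldehyde group. C9 is a methylene end. C1-C7 forms and C2-C9 forms. I fix the names now: partner A is `Cl[c:1]1[cH:3][cH:8][cH:2]o1`, which bears C1, C2, C3 and C8, and partner B is `[CH2:9]=[C:7](C)C=O`, which bears C7 and C9.

Now the forecaster's reasoning on the two new bonds. The forecaster reasoned that C1-C7 joins the two most substituted atoms and would therefore trail. It reasoned that the aldehyde group polarizes the double bond, so that C9 would be the end attacked first. The forecaster judged C2 to be the more open ring carbon. C2-C9 was expected to be clearly the shorter and more advanced bond, and C1-C7 was expected to stay long.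

Then its reasoning on the barrier. The forecaster argued that the furan ring would be a reluctant diene because the ring gives up its cyclic stabilization. It thought that the chlorine on C1 would pull electron density from the diene and slow the attack. The methyl group on C7 should add a further cost at the quaternary centre. The forecaster thought that the exo approach would ease things somewhat, while the s-cis aldehyde was thought to be the weaker arrangement for conjugation. A barrier of middling height was expected.

Finally its reasoning on the position. The forecaster assumed only mild exothermicity because of what the furan ring gives up. The transition state should then be central.

Now I go through the calculation, geometry to begin with. The reacting atoms form a ring of six atoms at the saddle point; the approach is exo, and the aldehyde carbonyl group is s-cis to the C7-C9 double bond. The optimised saddle point has C1-C7 measuring 2.60 Å at the transition state. On that distance, the forecast of 2.50 Å for C1-C7 came out 0.10 Å too short, which counts as a hit. I turn to the other new bond and find C2-C9 measuring 1.89 Å. The forecast of 2.10 Å for C2-C9 came out 0.21 Å too long.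

Next question: how high is the climb? I need a convention, and it is this: barriers are counted from the separated molecules; unless something else is named they are given in electronic energy, in the gas phase, at B3LYP-D3(BJ)/def2-TZVP//B3LYP-D3(BJ)/def2-SVP. I look at the spread among the methods: on the geometries optimised at B3LYP-D3(BJ)/def2-SVP, the saddle point's and those of the minima on both sides, the barrier in electronic energy above the separated molecules in the gas phase comes to 16.6 kcal/mol at B3LYP-D3(BJ)/def2-SVP, 18.9 kcal/mol at M06-2X/6-31G(d), 13.6 kcal/mol at PBE0-D3(BJ)/def2-SVP, 23.8 kcal/mol at ωB97X-D/def2-TZVP and 20.6 kcal/mol at B3LYP-D3(BJ)/def2-TZVP. As for the height, the blind forecast of 19.0 kcal/mol for the barrier in electronic energy above the separated molecules at B3LYP-D3(BJ)/def2-TZVP//B3LYP-D3(BJ)/def2-SVP in the gas phase came out 1.6 kcal/mol too low, which counts as a hit.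

What does the climb consist of? I split it by partner: the 17.9 kcal/mol of electronic energy to distort partner A, the 16.0 kcal/mol of electronic energy to distort partner B and the electronic interaction energy of -17.3 kcal/mol between them add up to the barrier of 16.6 kcal/mol in electronic energy above the separated molecules at B3LYP-D3(BJ)/def2-SVP in the gas phase.

Where does the saddle point lie along the way? I need bond orders for that, and a word on what they mean: charges are IAO charges and bond orders are Wiberg bond orders in the IAO basis, at B3LYP-D3(BJ)/def2-SVP. In the calculation, C2-C9 has covered 59% of the way to its product bond order at the transition state. For the other bond, C1-C7 has covered 22% of the way to its product bond order. Over the pair, the two forming bonds have made 40% of their change in bond order on average. Regarding the position, the blind forecast that the transition state would be central holds: the saddle point is central.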